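Two bonds have to be made in `CS(=O)(=O)/[CH:6]=[CH:4]/[CH:7]=[CH2:2].O=C1OC(=O)[CH:8]=[CH:3]1>>CS(=O)(=O)[C@H:6]1[CH:4]=[CH:7][CH2:2][C@@H:3]2C(=O)OC(=O)[C@H:8]12`: C2-C3 and C6-C8 form, and no bond breaks. The partners are the diene `CS(=O)(=O)/[CH:6]=[CH:4]/[CH:7]=[CH2:2]`, with the methylsulfonyl group on C6 and a plain methylene end at C2, and the anhydride `O=C1OC(=O)[CH:8]=[CH:3]1`, whose alkene carbons are C3 and C8. The remaining changes belong to the same step. C2-C7 drops to a single bond. C4-C6 drops to a single bond. C3-C8 drops to a single bond. C7-C4 rises to a double bond. Counting around the product from C6 gives C4, C7, C2, C3, C8 and back to C6, so a six-membered ring closes, with the five-membered anhydride ring fused on at C3 and C8.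

The two ends of the diene differ as drawn: one carries the sulfonyl group and one carries two hydrogens. C3 and C8 each carry one hydrogen and one carbonyl carbon. Both paths make the same bonds, so the fork lies in the name of the path: exo leads to `CS(=O)(=O)[C@H:6]1[CH:4]=[CH:7][CH2:2][C@@H:3]2C(=O)OC(=O)[C@@H:8]21` and endo leads to `CS(=O)(=O)[C@H:6]1[CH:4]=[CH:7][CH2:2][C@H:3]2C(=O)OC(=O)[C@H:8]21`. These two products have the same connections and are drawn with opposite configuration at C3 and C8.

A chemist planning this reaction has three questions. How far have the two new bonds come at each transition state? How high is each barrier? And in what do the two transition states differ?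

At each transition state the reacting atoms form a ring of six atoms. Progress is read here from distances and bond orders, and bond orders are Wiberg bond orders in the IAO basis, at B3LYP-D3(BJ)/def2-SVP. Looking at what the paths share, the transition state is early in both paths. Bond by bond, the two paths are about the same in the share of its change in bond order that C2-C3 has made and the share of its change in bond order that C6-C8 has made, all at the transition state.

Now the exo path on its own. C2-C3 at the exo transition state, 2.21 Å, is shorter than C6-C8, 2.31 Å. As for progress, at the exo transition state, C2-C3 and C6-C8 are about equally far along.

The endo path comes next. C2-C3 at the endo transition state, 2.25 Å, and C6-C8, 2.25 Å, are about the same, and C2-C3 and C6-C8 are about equally far along at the endo transition state.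

Now set the two paths side by side, one new bond at a time. At the methylene end of the diene, C2-C3 at the exo transition state, 2.21 Å, is shorter than that bond at the endo transition state, 2.25 Å. At the carbon carrying the sulfonyl group, C6-C8 at the exo transition state, 2.31 Å, is longer than that bond at the endo transition state, 2.25 Å.

That covers the geometry, and the energies can follow. For all of them, barriers are counted from the separated molecules; unless something else is named they are given in electronic energy, in the gas phase, at ωB97M-V/def2-TZVP//B3LYP-D3(BJ)/def2-SVP. Comparing the two saddle points, from the exo path to the endo path the barrier in electronic energy above the separated molecules at ωB97M-V/def2-TZVP//B3LYP-D3(BJ)/def2-SVP in the gas phase goes down by 2.0 kcal/mol, from 16.8 kcal/mol to 14.8 kcal/mol. On this count, the endo path is favoured over the exo path, of the paths computed.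

The products have their own energies. For the two ring products, the reaction energy in electronic energy between the separate, relaxed molecules of the two sides at ωB97M-V/def2-TZVP//B3LYP-D3(BJ)/def2-SVP in the gas phase on the exo path, -49.2 kcal/mol, is lower than that on the endo path, -46.2 kcal/mol. A second pair of barriers comes from the geometry calculations themselves: the barrier in electronic energy above the separated molecules at B3LYP-D3(BJ)/def2-SVP in the gas phase on the exo path, 6.8 kcal/mol, is higher than that on the endo path, 5.3 kcal/mol.

Does the C6-C8 distance at the transition state go along with the barrier here?

In this pair the lower barrier in electronic energy above the separated molecules at ωB97M-V/def2-TZVP//B3LYP-D3(BJ)/def2-SVP in the gas phase goes with the shorter C6-C8 distance at the transition state.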